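A: The forecaster could see the drawn structures, the bonds that change, the level, the medium and what was asked. It could see no number from the calculation. The step in front of it was `Fc1cccc([C:8]2=[CH:5][C@@H:7]3O[C@H:1]2[CH:9]=[CH:6]3)c1>>Fc1cccc(-[c:8]2[cH:5][cH:7]o[cH:1]2)c1.[CH:6]#[CH:9]`.

B: What can be read off those structures alone?

A: C1 and C7 are the bridgeheads, and they carry the oxygen bridge. C8 and C5 form one alkene bridge, and C8 bears the fluorophenyl group. C9 and C6 form the other alkene bridge. C7-C6 and C1-C9 break, and that releases `[CH:6]#[CH:9]` and leaves the ring of `Fc1cccc(-[c:8]2[cH:5][cH:7]o[cH:1]2)c1`. C7-C5 and C8-C1 gain double-bond character, C5-C8 drops to a single bond, and C9-C6 rises to the triple bond of the small product.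

B: What kind of step is that?

A: The step drawn here, read from left to right, is a retro-Diels-Alder loss of an alkyne from a 7-oxanorbornadiene to a furan.

B: And from the drawing, what did the forecaster make of the path?

A: The forecaster reasoned that both bonds would break in one cyclic transition state. The forecaster argued that gaining the furan ring should be the main driving force.

B: Would that gain help on the way up?

A: The forecaster thought the bonds would have to stretch before that stabilisation could be felt. The forecaster expected a barrier below that of a fragmentation with no such ring to gain. The forecaster concluded that the saddle point should be central on the path.

B: The aryl group stands on C8, next to C1. What did that mean for the two breaking bonds?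

A: The forecaster reasoned that this group could delocalize the double-bond character growing in C8-C1, so C1-C9 should stretch slightly further than C7-C6. The forecaster judged that the effect would be slight because the substituent would be remote from both bonds. The forecaster assumed that the alkyne would be a poor partner for partial bonding, and that both bonds should stretch to a moderate degree.

B: Now the calculation. Where do the two bonds start?

A: The optimised reactant has C7-C6 measuring 1.55 Å at the reactant end of the path and C1-C9 measuring 1.55 Å.

B: And at the saddle point?

A: The saddle point carries a single imaginary frequency of 558i cm-1. There the calculation has C7-C6 measuring 2.23 Å at the transition state. The forecast of 2.14 Å for C7-C6 was 0.09 Å too short, which counts as a hit. Beside it stands C1-C9 measuring 2.10 Å. The forecast of 2.18 Å for C1-C9 was 0.08 Å too long, which counts as a hit. But the guess that C1-C9 would stretch further than C7-C6 does not hold: C7-C6 is the longer of the two at the saddle point.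

B: How is the motion of the imaginary mode shared out?

A: Of the stretching of the two breaking bonds in the imaginary mode, C7-C6 makes up 44%, and of the stretching of the two breaking bonds in the imaginary mode, C1-C9 makes up 56%.

B: What about the electrons?

A: The bond orders are of Wiberg's kind, in the IAO basis and the charges are IAO charges, at B3LYP-D3(BJ)/def2-SVP. The two breaking bonds carry a bond order of 0.36 for C7-C6 at the transition state and a bond order of 0.42 for C1-C9. In the ring that becomes the furan, the saddle point has a bond order of 1.34 for C7-C5, a bond order of 1.25 for C8-C1 and a bond order of 1.47 for C5-C8. The bond of the departing pair of carbons shows a bond order of 2.49 for C9-C6.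

B: And the charges on that departing pair?

A: The reactant has C6 with a charge of -0.15 e at the reactant end of the path and C9 with a charge of -0.16 e. The saddle point has C6 with a charge of -0.22 e at the transition state and C9 with a charge of -0.21 e.

B: How far have the breaking bonds come, then?

A: C7-C6 has covered 63% of the way to its product bond order, and C1-C9 has covered 57% of the way to its product bond order. On average the two breaking bonds stand at 60% of their change in bond order. The blind forecast that the transition state would be central holds: the saddle point is central.

B: Is there any intermediate stop on the path?

A: Along the path the bonds change in one stage, with a synchronicity of 0.95 at the transition state.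

B: That leaves the height. How is it counted?

A: Unless something else is named, an energy here is an electronic energy with zero-point energy at ωB97M-V/def2-TZVP on geometries from B3LYP-D3(BJ)/def2-SVP in the gas phase, and a barrier is counted from the minimum at the reactant end of the path. The climb comes out as a barrier of 38.4 kcal/mol in electronic energy with zero-point energy above the minimum at the reactant end of the path at ωB97M-V/def2-TZVP//B3LYP-D3(BJ)/def2-SVP in the gas phase. The blind forecast of 31.0 kcal/mol for the barrier in electronic energy with zero-point energy above the minimum at the reactant end of the path at ωB97M-V/def2-TZVP//B3LYP-D3(BJ)/def2-SVP in the gas phase was 7.4 kcal/mol too low.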